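Student: What exactly changes in this step, atom by atom?

Tutor: Start with the groups on the reacting atoms, as the drawing has them: `CCC(=O)[N-:9][N+:4](C)=[CH2:3].N#CC[C:7]#[CH:6]>>CCC(=O)[N:9]1[N:4](C)[CH2:3][CH:6]=[C:7]1CC#N`. The step drawn here, read from left to right, is a 1,3-dipolar cycloaddition of an azomethine imine to an alkyne. The azomethine imine is `[CH2:3]=[N+:4](C)[N-:9]C(=O)CC`. Its N9 bears a propanoyl group and a formal negative charge. Its N4 bears a methyl group and a formal positive charge, and a double bond joins N4 to C3, a methylene carbon. The alkyne is `[CH:6]#[C:7]CC#N`, with a triple bond between C6 and C7. C6 is the terminal carbon and bears one hydrogen, while C7 bears a cyanomethyl group. The product, `CCC(=O)[N:9]1[C:7](CC#N)=[CH:6][CH2:3][N:4]1C`, is a single molecule with a five-membered ring that holds two neighbouring nitrogen atoms. Two bonds are new on that side: C3-C6 forms between the methylene carbon and the terminal carbon of the alkyne, and N9-C7 forms between the acylated nitrogen and the alkyne carbon that bears the cyanomethyl group. No bond breaks as drawn. C3-N4 drops to a single bond, and C6-C7 drops to a double bond. The two formal charges are gone on the product side.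

One set of geometries, optimised at B3LYP-D3(BJ)/def2-SVP, serves both levels; all energies are electronic energies in the gas phase; by reaction energy is meant the difference between the separate, relaxed molecules of the two sides. From M06-2X/def2-TZVP to ωB97M-V/def2-TZVP this step's reaction energy goes from -65.0 kcal/mol to -68.0 kcal/mol; the shift is -3.0 kcal/mol. Over 137 counted steps of this class, the shift has a median of -3.2 kcal/mol, eight of ten from -4.0 kcal/mol to -2.5 kcal/mol; among those counted, this step lies inside that span. As to a further step of the class, the estimate of the reaction energy at ωB97M-V/def2-TZVP is the value at M06-2X/def2-TZVP less 3.2 kcal/mol, allowing 0.8 kcal/mol, as far as that span reaches from the median; such a margin covers the move from one level to the other and says nothing of the error left at the second. Applied to this step, the rule turns -65.0 kcal/mol into -68.2 kcal/mol (less 3.2 kcal/mol), where ωB97M-V/def2-TZVP gives -68.0 kcal/mol; the difference, 0.2 kcal/mol, is inside the margin.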